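What does a group change in a step when neither of the two bonds that form or break touches the atom that carries it? The step is drawn here for the pentafluorophenyl member: `C[N+:8]([B-:9](F)(F)[CH2:2][C:5](c1c(F)c(F)c(F)c(F)c1F)=[CH2:3])=[CH2:7]>>C[N:8]([B:9](F)F)[CH2:7][CH2:3][C:5](c1c(F)c(F)c(F)c(F)c1F)=[CH2:2]`. In the reactant, B9 is bonded to two fluorines, to C2 and to N8, and it bears the negative formal charge. N8 bears the positive formal charge, carries a methyl group and is double-bonded to C7. C2 is joined to C5, and C5 is double-bonded to C3. In the step, C3-C7 forms and C2-B9 breaks, while C5-C2 rises to a double bond and C3-C5 and C7-N8 each drop to a single bond. The atoms C2, C5, C3, C7, N8 and B9 make up a ring of six atoms at the transition state, a chair in both members.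

The second member is `[CH2:3]=[C:5]([CH2:2][B-:9](F)(F)[N+:8](=[CH2:7])C)c1ccc(F)cc1`, with the 4-fluorophenyl group on C5 in place of the pentafluorophenyl group. The two reactions are otherwise identical. The varied group sits on C5, next to C3, where a bond forms, and next to C2, where a bond breaks. Does the barrier respond, and by how much? Does the change reach C2-B9, C3-C7, or both? Where does each member end up?

Energies come into it here. Here the level is ωB97M-V/def2-TZVP//B3LYP-D3(BJ)/def2-SVP in the gas phase, energies are told in electronic energy and a barrier is measured from the reactant at its lowest located minimum, save where something else is named. Comparing the two members, going from the pentafluorophenyl member to the 4-fluorophenyl member lowers the barrier in electronic energy above the reactant at its lowest located minimum at ωB97M-V/def2-TZVP//B3LYP-D3(BJ)/def2-SVP in the gas phase by 4.6 kcal/mol, from 11.1 kcal/mol to 6.5 kcal/mol.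

Now the two saddle points, one bond at a time. For the breaking bond, the optimised structures have a C2-B9 distance of 1.79 Å at the transition state of the pentafluorophenyl member and a C2-B9 distance of 1.76 Å at the transition state of the 4-fluorophenyl member. What of the forming bond, and of the charges on the reacting atoms? The bond orders are of Wiberg's kind, in the IAO basis and the charges are IAO charges, at B3LYP-D3(BJ)/def2-SVP. In the calculation, the two members are about the same in the C3-C7 distance, the charge on C3, the charge on C2, the charge on B9 and the charge on C7, all at the transition state. Which bond has come further in the 4-fluorophenyl member, and where on the path does the saddle point lie? C3-C7 is further along than C2-B9 at the transition state of the 4-fluorophenyl member, and the transition state is early in both members.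

Where does the step end? The reaction energy in electronic energy between the reactant and the product, each at its lowest located minimum at ωB97M-V/def2-TZVP//B3LYP-D3(BJ)/def2-SVP in the gas phase for the 4-fluorophenyl member, -25.3 kcal/mol, is lower than that for the pentafluorophenyl member, -23.2 kcal/mol. How far does the effect on the barrier hang on the level? The barrier in electronic energy above the reactant at its lowest located minimum at B3LYP-D3(BJ)/def2-SVP in the gas phase for the 4-fluorophenyl member, 3.2 kcal/mol, is lower than that for the pentafluorophenyl member, 7.1 kcal/mol.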